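Which groups sit on or next to the reacting atoms of `COC(=O)[C:1]#[N+:2][N-:8]C.c1ccc(C[C:4]#[CH:9])nc1>>COC(=O)[c:1]1[n:2][n:8](C)[cH:9][c:4]1Cc1ccccn1`? On the left, C1 carries a methyl ester group and N8 carries a methyl group. In the second molecule, C9 carries one hydrogen, and C4 carries a methylene group whose other bond goes to a pyridine ring, at the ring carbon next to the ring nitrogen.

The step drawn here, read from left to right, is a 1,3-dipolar cycloaddition of a nitrile imine to an alkyne.

What is each molecule? The first reactant is an open chain in which C1 is triple-bonded to N2 and N2 is singly bonded to N8, with a formal positive charge on N2 and a formal negative charge on N8. The second reactant is an alkyne, with C4 and C9 joined by a triple bond. The right side holds a single neutral molecule, a pyrazole with no formal charge on either nitrogen, bearing the pyridine ring through its methylene group.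

Which bonds are new? Two bonds form, C1-C4 and N8-C9, and they close a ring of five atoms that runs C1, N2, N8, C9, C4. The new bond C1-C4 joins the carbon with the ester group to the carbon with the methylene group. The new bond N8-C9 joins the nitrogen with the methyl group to the carbon with the hydrogen.

Which bonds are gone? As drawn, no bond breaks outright. C1-N2 and C4-C9, each triple on the left, stand as ring bonds on the right.

The geometries come from B3LYP-D3(BJ)/def2-SVP and stay the same at both levels; a reaction energy is the difference between the separate, relaxed molecules of the two sides; the comparison is of electronic energies in the gas phase. From B3LYP-D3(BJ)/def2-SVP to B3LYP-D3(BJ)/def2-TZVP this step's reaction energy goes from -115.9 kcal/mol to -106.1 kcal/mol, a shift of +9.8 kcal/mol. Over 384 counted steps of this class, the same change of level shifts the reaction energy by +8.7 kcal/mol in the median, by +7.9 kcal/mol to +10.2 kcal/mol in eight of ten; this step is among those counted and lies inside that span. For a further step of this class, the reaction energy at B3LYP-D3(BJ)/def2-TZVP is estimated as the one at B3LYP-D3(BJ)/def2-SVP plus 8.7 kcal/mol, with a margin of 1.5 kcal/mol (how far that span reaches from its median); it is the shift's spread that the margin measures: how near either level comes to the true value is another matter. On this step: -115.9 kcal/mol plus 8.7 kcal/mol gives -107.2 kcal/mol, against -106.1 kcal/mol at B3LYP-D3(BJ)/def2-TZVP, 1.1 kcal/mol away, inside the margin.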